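Two bonds have to be made in `[CH2:6]=[O+:7][O-:2].O=C[C:5](Br)=[CH2:8]>>O=C[C@@:5]1(Br)[CH2:6][O:7][O:2][CH2:8]1`: C6-C5 and O2-C8. Nothing breaks outright, but two drawn double bonds are given up: C6-O7 drops to a single bond, and C5-C8 drops to a single bond.

What does each reactant bring? The reactant `[CH2:6]=[O+:7][O-:2]` is a chain of three atoms: C6, O7 and O2. C6 is a methylene end, double-bonded to O7; O7 bears the formal positive charge, and O2, at the other end of the chain, bears the formal negative charge. The reactant `[CH2:8]=[C:5](Br)C=O` brings a carbon-carbon double bond between C5 and C8. C5 carries a bromine atom and an aldehyde group, and C8 is a methylene end.

Which atom meets which? Each end of the three-atom chain meets one end of the double bond. C6 goes to C5, the carbon with the bromine atom and the aldehyde group, and O2 goes to C8. Both new bonds are made in the same step.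

What stands at the end of that step? Counting round the new ring gives C5, C6, O7, O2, C8 and back to C5, so the product ring has five atoms, two of them oxygens joined to each other. The formal charges of the chain are gone. C5 now has four neighbours: bromine, the aldehyde carbon, C6 and C8. The aldehyde group stays outside the ring, with its carbon-oxygen double bond as drawn in the reactant.

What shape does the step take at its saddle point? In the calculation the transition state is exo, with the aldehyde carbonyl group s-cis to the C5-C8 double bond.

Each number in a solvent rests on single points at the gas-phase geometries, in electronic energy at B3LYP-D3(BJ)/def2-SVP, and is set against the gas phase; the barrier is counted from the complex of the two partners; up to 0.5 kcal/mol counts as about the same. For this step the calculation finds a barrier of 0.1 kcal/mol in the gas phase.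

In acetonitrile the conductor-like model raises the barrier by 0.2 kcal/mol and SMD raises it by 0.1 kcal/mol: both count as about the same as in the gas phase. In toluene the conductor-like model raises the barrier by 0.1 kcal/mol and SMD leaves it unchanged to the tenth of a kcal/mol: both count as about the same as in the gas phase. Between the two solvents in the conductor-like model the barrier differs by 0.1 kcal/mol, which counts as about the same.

By charge is meant the IAO charge. The labelled atoms are C6, O7 and O2 of the chain and C5 and C8 of the double bond as drawn: C6-C5 and O2-C8 form, while C6-O7 and C5-C8 each drops to a single bond. At the transition state the labelled atoms bear about as much charge, signs aside, as at the reactant end of the path. Of every 100 steps computed alike whose labelled atoms bear about as much charge, signs aside, at the transition state, acetonitrile in the conductor-like model lowers the barrier in 51, leaves it about the same in 33 and raises it in 16: this step is one of the 33 with about the same barrier; in SMD acetonitrile leaves this step's barrier about the same.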